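`CC(=O)O/[CH:2]=[CH:3]/[CH:9]=[CH2:1].Clc1ccccc1[CH:7]=[O:8]`

Let us begin with what the structures carry at the board: C2, at one end of the diene unit, bears an acetoxy group through oxygen, C1 at the other end is a bare methylene, and the aldehyde carbon C7 bears an aryl ring with a chlorine in the ortho position. We draw the step as `CC(=O)O/[CH:2]=[CH:3]/[CH:9]=[CH2:1].Clc1ccccc1[CH:7]=[O:8]>>CC(=O)O[C@H:2]1[CH:3]=[CH:9][CH2:1][O:8][C@H:7]1c1ccccc1Cl`. The step drawn here, read from left to right, is a hetero-Diels-Alder reaction of a diene with a heterodienophile. Two bonds form, C2-C7 and C1-O8, and the product ring has six members: C2, C3, C9, C1, O8 and C7. Inside that ring C3-C9 rises to a double bond. C2-C3 drops to a single bond, C9-C1 drops to a single bond, and C7-O8 drops to a single bond.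

How hard should this be? The forecaster reasoned that the acetoxy group would enrich the diene. It also thought that the ortho chlorine would make the aldehyde a somewhat poorer partner. The forecaster judged that joining C7 to the donor-bearing C2 would gain less from polarization than the other connectivity. It expected an uncatalysed carbonyl to be a sluggish partner, and it expected a climb above that of a comparable all-carbon cycloaddition. For the overall energy, the forecaster expected a step that would release less than an all-carbon case. It reasoned that the carbonyl pi bond would be strong and that its conjugation with the aryl ring would be lost.

Now we fix our convention: unless the sentence names something else, read every energy as electronic energy at ωB97M-V/def2-TZVP on geometries from B3LYP-D3(BJ)/def2-SVP in the gas phase and every barrier as measured from the separated molecules. For the saddle point the calculation gives a 23.1 kcal/mol barrier at ωB97M-V/def2-TZVP//B3LYP-D3(BJ)/def2-SVP in the gas phase, in electronic energy, above the separated molecules. As for the height of the climb, the blind forecast of 29.0 kcal/mol for the barrier in electronic energy above the separated molecules at ωB97M-V/def2-TZVP//B3LYP-D3(BJ)/def2-SVP in the gas phase came out 5.9 kcal/mol too high.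

Where do we count from? The two partners also form a complex at the reactant end of the path, and we can move our zero there. The same saddle point then carries a 28.5 kcal/mol barrier at ωB97M-V/def2-TZVP//B3LYP-D3(BJ)/def2-SVP in the gas phase, in electronic energy, above the complex of the two partners. Counted from the complex of the two partners the barrier in electronic energy at B3LYP-D3(BJ)/def2-SVP in the gas phase is 8.0 kcal/mol higher than counted from the separated molecules. One caution: in a basis of this size each partner borrows the other's basis functions once the two are close, which lowers the complex and the transition state by a few kcal/mol against the separated molecules (basis-set superposition).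

Next we keep the structures in place and change the level. Level after level on the same structures (the saddle point and the minima on both sides, from B3LYP-D3(BJ)/def2-SVP), the barrier in electronic energy above the separated molecules in the gas phase reads 16.6 kcal/mol at B3LYP-D3(BJ)/def2-SVP, 29.8 kcal/mol at B3LYP/6-31G(d), 15.0 kcal/mol at PBE0-D3(BJ)/def2-SVP, 25.6 kcal/mol at ωB97X-D/def2-TZVP and 23.1 kcal/mol at ωB97M-V/def2-TZVP. Take these readings one at a time. Set against B3LYP-D3(BJ)/def2-SVP, B3LYP/6-31G(d)//B3LYP-D3(BJ)/def2-SVP raises the barrier, counted from the separated molecules, by 13.2 kcal/mol; both barriers are in electronic energy in the gas phase. In the second comparison, set against B3LYP-D3(BJ)/def2-SVP, PBE0-D3(BJ)/def2-SVP//B3LYP-D3(BJ)/def2-SVP lowers the barrier, counted from the separated molecules, by 1.6 kcal/mol; both barriers are in electronic energy in the gas phase. In the third, set against B3LYP-D3(BJ)/def2-SVP, ωB97X-D/def2-TZVP//B3LYP-D3(BJ)/def2-SVP raises the barrier, counted from the separated molecules, by 9.0 kcal/mol; both barriers are in electronic energy in the gas phase.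

Where does the step lead? The path ends with a -13.9 kcal/mol reaction energy at ωB97M-V/def2-TZVP//B3LYP-D3(BJ)/def2-SVP in the gas phase, in electronic energy, between the minima at the two ends of the path. The calculation also has a -26.7 kcal/mol reaction energy at ωB97M-V/def2-TZVP//B3LYP-D3(BJ)/def2-SVP in the gas phase, in electronic energy, between the separate, relaxed molecules of the two sides. Beside these stands a -9.7 kcal/mol reaction energy at B3LYP-D3(BJ)/def2-SVP in the gas phase, in electronic energy, between the minima at the two ends of the path. The blind forecast of -18.0 kcal/mol for the reaction energy in electronic energy between the separate, relaxed molecules of the two sides at ωB97M-V/def2-TZVP//B3LYP-D3(BJ)/def2-SVP in the gas phase came out 8.7 kcal/mol too high.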